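The reactant `C[c:4]1[cH:6][c:2]([OH:8])n[nH]1` is a five-membered ring holding two adjacent nitrogen atoms. C2 carries the hydroxyl group, whose oxygen is O8 and whose hydrogen is H8. C6, the ring carbon next to C2, bears one hydrogen of its own, and on its other side lies C4, which carries the methyl group and is bonded to the ring nitrogen that holds a hydrogen. In the product `C[C+:4]1[CH2:6][C:2]([O-:8])=NN1`, H8 has left the oxygen and sits on C6, which is now a methylene carbon; as drawn, O8 bears a negative formal charge and C4 a positive one. The labelled equation is `C[c:4]1[nH]n[c:2]([OH:8])[cH:6]1>>C[C+:4]1NN=[C:2]([O-:8])[CH2:6]1`.

Read from these drawings, the step is the passage of one hydrogen between atoms that are separated by a single carbon. O8-H8 breaks and C6-H8 forms. The atoms O8, C2, C6 and H8 make up the four-membered ring of reacting atoms at the saddle point, while C4 lies outside that ring, joined to it through C4-C6.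

The saddle point and the minima on both sides of it were optimised at B3LYP-D3(BJ)/def2-SVP; each further level enters as a single point on those geometries. Two questions are open. How high does the saddle point stand above the reactant minimum? And how far does the answer depend on the level that is named with it?

As a convention for what comes next, energies are given in electronic energy at B3LYP-D3(BJ)/def2-SVP in the gas phase, unless something else is named, and a barrier is counted from the minimum at the reactant end of the path. For the hydrogen transfer at the level of the optimisation, the calculation finds a barrier in electronic energy above the minimum at the reactant end of the path at B3LYP-D3(BJ)/def2-SVP in the gas phase that comes to 73.2 kcal/mol. The product minimum is placed by a reaction energy in electronic energy between the minima at the two ends of the path at B3LYP-D3(BJ)/def2-SVP in the gas phase that comes to 18.2 kcal/mol.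

The nearest level by name leaves out the dispersion term and keeps the basis set. Here the single points yield a barrier in electronic energy above the minimum at the reactant end of the path at B3LYP/def2-SVP//B3LYP-D3(BJ)/def2-SVP in the gas phase that comes to 73.2 kcal/mol, and in electronic energy in the gas phase, the change from B3LYP-D3(BJ)/def2-SVP to B3LYP/def2-SVP//B3LYP-D3(BJ)/def2-SVP moves the barrier, counted from the minimum at the reactant end of the path, by 0.0 kcal/mol, which counts as about the same. The companion number for the two minima is a reaction energy in electronic energy between the minima at the two ends of the path at B3LYP/def2-SVP//B3LYP-D3(BJ)/def2-SVP in the gas phase that comes to 18.4 kcal/mol.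

The two remaining levels both use the triple-zeta basis set. The first of them returns a barrier in electronic energy above the minimum at the reactant end of the path at M06-2X/def2-TZVP//B3LYP-D3(BJ)/def2-SVP in the gas phase that comes to 76.6 kcal/mol; against the level of the geometry, in electronic energy in the gas phase, the change from B3LYP-D3(BJ)/def2-SVP to M06-2X/def2-TZVP//B3LYP-D3(BJ)/def2-SVP raises the barrier, counted from the minimum at the reactant end of the path, by 3.4 kcal/mol. Between the two minima it has a reaction energy in electronic energy between the minima at the two ends of the path at M06-2X/def2-TZVP//B3LYP-D3(BJ)/def2-SVP in the gas phase that comes to 22.3 kcal/mol.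

The second of them assigns the same saddle point a barrier in electronic energy above the minimum at the reactant end of the path at ωB97M-V/def2-TZVP//B3LYP-D3(BJ)/def2-SVP in the gas phase that comes to 74.8 kcal/mol, with a reaction energy in electronic energy between the minima at the two ends of the path at ωB97M-V/def2-TZVP//B3LYP-D3(BJ)/def2-SVP in the gas phase that comes to 21.0 kcal/mol. Set against the level of the optimisation, in electronic energy in the gas phase, the change from B3LYP-D3(BJ)/def2-SVP to ωB97M-V/def2-TZVP//B3LYP-D3(BJ)/def2-SVP raises the barrier, counted from the minimum at the reactant end of the path, by 1.6 kcal/mol.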